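The forecaster could see the drawn structures, the bonds that change, the level and the medium, and it could see no number of the calculation. I sit down with the same view. I write the step out: `C[Si:8]Cl.COc1ccccc1[SiH3:2]>>COc1ccccc1[SiH2:2][Si@H:8](C)Cl`. The step drawn here, read from left to right, is an insertion of a silylene into the Si-H bond of a hydrosilane. The silylene in this step bears a chlorine atom on its silicon. I name the two molecules: partner A is `C[Si:8]Cl`, which bears Si8, and partner B is `COc1ccccc1[SiH3:2]`, which bears Si2 and H2.

I read the drawing atom by atom. On the left, Si8 has two bonds, one to a methyl carbon and one to a chlorine atom. Si2 carries three hydrogens, one of them H2, and a benzene ring. That ring has a methoxy group on the neighbouring carbon. On the right, Si8 has four bonds: to the methyl carbon, the chlorine, Si2 and the former H2. Si2 keeps its ring and two hydrogens. So two bonds form and one breaks: Si8-Si2 forms, Si8-H2 forms, Si2-H2 breaks.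

Next I follow the forecaster. The forecaster reasoned that Si8 would be a strong electrophile. It reasoned that the Si2-H2 bond would be polar and rather weak. The forecaster concluded that the barrier should be low. It thought the chlorine on Si8 would stabilize the silylene somewhat and raise that barrier. The forecaster reasoned that a strongly exothermic insertion should have an early transition state. It expected the hydrogen to have moved only partway toward Si8. It expected Si2-H2 to be stretched and still unbroken. It expected Si8-H2 to stay well above its final length. It expected Si8-Si2 to stay far longer than the finished bond.

Now I open the calculation and go through it bond by bond. I begin with the silicon-silicon contact. The optimised structure has Si8-Si2 at 2.42 Å at the transition state. The forecast of 2.85 Å for Si8-Si2 was 0.43 Å too long. The path ends with Si8-Si2 at 2.34 Å at the product end of the path.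

I move to the hydrogen and its new partner. The calculation places Si8-H2 at 1.69 Å at the transition state. On this distance, the forecast of 1.75 Å for Si8-H2 was 0.06 Å too long, which counts as a hit. The path ends with Si8-H2 at 1.49 Å at the product end of the path.

Then comes the bond that breaks. I start it at Si2-H2 at 1.49 Å at the reactant end of the path and find Si2-H2 at 1.72 Å at the transition state. Si8-H2 at the transition state, 1.69 Å, and Si2-H2, 1.72 Å, are about the same.

Lengths are one measure, and I want the electrons too. The bond orders are of Wiberg's kind, in the IAO basis and the charges are IAO charges, at B3LYP-D3(BJ)/def2-SVP. I take the charges in pairs, each atom at both points. The path opens with Si8 with a charge of 0.49 e at the reactant end of the path, and the saddle region has Si8 with a charge of 0.42 e at the transition state. For the other silicon I read Si2 with a charge of 0.63 e at the reactant end of the path and Si2 with a charge of 0.66 e at the transition state. For the hydrogen I read H2 with a charge of -0.12 e at the reactant end of the path and H2 with a charge of -0.07 e at the transition state.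

Now the bonds themselves. The calculation assigns a bond order of 0.61 for Si8-Si2, then a bond order of 0.57 for Si8-H2 and a bond order of 0.37 for Si2-H2. How far has each one travelled from its start? Si8-Si2 has made 65% of its change in bond order, and Si8-H2 has made 63% of its change in bond order. For the bond that breaks, Si2-H2 has made 62% of its change in bond order. On average the three forming and breaking bonds stand at 63% of their change in bond order. As for the position along the path, the blind forecast that the transition state would be early does not hold: the transition state is late.

Energies remain. Barriers are counted from the separated molecules; unless something else is named they are given in electronic energy, in the gas phase, at ωB97M-V/def2-TZVP//B3LYP-D3(BJ)/def2-SVP. Read from left to right, the step has a reaction energy of -44.9 kcal/mol in electronic energy between the separate, relaxed molecules of the two sides at ωB97M-V/def2-TZVP//B3LYP-D3(BJ)/def2-SVP in the gas phase. How high is the climb? I begin with what each partner pays to reach its geometry in the transition state. The electronic distortion energy of partner A at B3LYP-D3(BJ)/def2-SVP in the gas phase, 1.5 kcal/mol, is smaller than that of partner B, 21.8 kcal/mol. The 1.5 kcal/mol of electronic energy to distort partner A, the 21.8 kcal/mol of electronic energy to distort partner B and the electronic interaction energy of -20.5 kcal/mol between them add up to the barrier of 2.8 kcal/mol in electronic energy above the separated molecules at B3LYP-D3(BJ)/def2-SVP in the gas phase. My closing number is a 3.4 kcal/mol barrier in electronic energy above the separated molecules at ωB97M-V/def2-TZVP//B3LYP-D3(BJ)/def2-SVP in the gas phase. The blind forecast of 6.0 kcal/mol for the barrier in electronic energy above the separated molecules at ωB97M-V/def2-TZVP//B3LYP-D3(BJ)/def2-SVP in the gas phase was 2.6 kcal/mol too high.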